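A fluorine-bearing benzene ring and a pyrazole ring meet at the moving bond of `c1[c:2](cc2NC(COc2c1)=O)-[c:5]1cc(C(F)(F)F)[n:3][n:7]1-[c:6]1[c:4](ccc[cH:1]1)F`, case A; the pyrazole also carries a trifluoromethyl group and a benzoxazinone unit, which is a benzene ring fused to a six-membered lactam ring with an oxygen in it. In `c12[n:13][c:17]([c:15](n2cccc1)-[c:16]1cncc[cH:14]1)-[c:12]1[cH:11]ccc[c:18]1[F:9]`, case B, the same fluorine-bearing benzene ring meets the five-membered ring of an imidazopyridine, a bicycle whose five-membered and six-membered rings share a nitrogen, and a pyridine ring hangs on that five-membered ring. Each shows the passage of two joined aromatic rings through one plane. At the moving bond the two drawings share a plan, with a six-membered benzene ring on one side and a five-membered aromatic ring on the other. They part at the axis atom of the five-membered ring: N7 in case A is a ring nitrogen, which makes N7-C6 a bond from nitrogen to carbon, whereas C17 in case B is a ring carbon, which makes C12-C17 a bond between carbons. The five-membered ring also stands alone in case A and is fused to a six-membered ring in case B. A neural network potential named OrbMol v2 gave coordinates and energies. Case A comes first, read outward from its axis. Of the four atoms beside the axis of case A, C5 bears an aryl ring, N3 is bare, C4 bears a fluorine and C1 bears a hydrogen. Going through the plane brings C5 of case A past C1 and N3 past C4. The trifluoromethyl group sits on the ring carbon bonded to N3 and stays outside the set of atoms beside the axis. At the start the angle between the two ring planes of case A is about 75°, at the transition state 0°, at the end about 65°. On the edge where C5 of case A faces C1, the closest contact at the saddle point is C2···H1 at 2.25 Å. The group joined through C2-C5 of case A turns as well. The potential stands in for ωB97M-V in def2-TZVPD. Case B follows in the same order of reading. Around C12-C17 of case B, C18 bears a fluorine, C11 bears a hydrogen, C15 bears an aryl ring and N13 is bare. Going through the plane brings C18 of case B past N13 and C11 past C15. The pairing of neighbours here follows the same pattern as in case A. At the start the angle between the two ring planes of case B is about 55°, at the saddle point 1°, at the end about 55°. The dihedral angle C18-C12-C17-C15 of case B is 179° in the transition structure. At the saddle point, where C18 of case B meets N13, F9···N13 is down to 2.66 Å. Where C11 of case B passes C15, the nearest approach is H11···C16 at 2.38 Å. At the start C12-C17 of case B is 1.47 Å, at the transition state 1.48 Å, at the end 1.47 Å. The angle C12-C17-C15 of case B moves from 126° through 128° in the transition structure to 126°. The group joined through C15-C16 of case B turns as well. Gas-phase electronic energy is meant, counted from the first minimum. The two profiles crest with a barrier of 8.9 kcal/mol for case A and with a barrier of 3.9 kcal/mol for case B. A single starting conformer stands behind each barrier. End minus start of case A is 0.3 kcal/mol, too little to call one the lower, and the end of case B lies at 0.5 kcal/mol against the start, which counts as level. Case B passes over a barrier 5.0 kcal/mol lower than that of case A. The axis atoms are a ring nitrogen in one drawing and a ring carbon in the other. These are different molecules, so a gap in barrier need not come from the axis alone. Beyond the axis, the drawings part in the trifluoromethyl group and lactam unit of case A and in the fused bicycle and pyridine ring of case B. Each molecule has one located transition state here, and others may exist.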